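Let us begin at the reactant end of the path, with the whole step on the board: `FC(F)[C:8]#[N+:5][N-:6][C:10]1=[C:2]([CH3:4])CCC1>>FC(F)/[CH:8]=[N:5]/[N:6]=[C:10]1/CCC[C:2]1=[CH2:4]`.

We take the left side slowly. There is a five-membered carbon ring with one double bond in it. The two ends of that double bond are C10 and C2. C2 carries a methyl group, whose carbon is C4, and one of its three hydrogens is named H4. C10 carries a chain of atoms: N6, with a negative formal charge, then N5, with a positive formal charge, then C8, joined to N5 by a triple bond. C8 in turn carries the difluoromethyl group.

Now the right side. The former H4 stands on C8, C4 is a methylene end doubly bonded to C2, C10 is doubly bonded to N6, and the formal charges are gone. The two fluorine atoms stay on their carbon, and the ring keeps its five members.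

As drawn, from left to right, this step is a [1,6] shift of hydrogen from a methyl group, cis to the dipole on the far carbon of the vinyl group, to the nitrile carbon of an N-vinyl nitrile imine, giving an azine. This shift is one of two rival steps of this nitrile imine, and this calculation does not show it to beat the other, ring closure to a 4H-pyrazole.

Reading the two drawings against each other, we can list the changes. H4-C8 forms and H4-C4 breaks. C4-C2 rises to a double bond, C10-N6 rises to a double bond, C8-N5 drops from a triple to a double bond, and C2-C10 drops to a single bond. N6-N5 is drawn single on both sides. So H4 has to pass from C4 to C8.

Two conventions go on the board: unless something else is named, barriers are counted from the minimum at the reactant end of the path and given in electronic energy, in the gas phase, at B3LYP-D3(BJ)/def2-SVP, and the bond orders are of Wiberg's kind, in the IAO basis.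

We look at H4 and its two carbons, C4 and C8. The point at 6% of the stretch of the path in which the bonds change has an electronic energy at B3LYP-D3(BJ)/def2-SVP in the gas phase of 11.9 kcal/mol above the minimum at the reactant end of the path, with 1.97 Å for H4-C8 (bond order 0.05), 1.11 Å for H4-C4 (0.89).

Now the summit of the path. Where does the transition state lie? The transition state is reached at 51% of the stretch of the path in which the bonds change.

And how high is it? The computed climb comes out as a 23.2 kcal/mol barrier above the minimum at the reactant end of the path, in electronic energy at B3LYP-D3(BJ)/def2-SVP in the gas phase. Beside it stands a 24.6 kcal/mol barrier above the minimum at the reactant end of the path, in electronic energy at ωB97M-V/def2-TZVP//B3LYP-D3(BJ)/def2-SVP in the gas phase.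

Is this transition state early, central or late? Early or late is judged here by the bond orders: on average the two forming and breaking bonds have come 48% of their way at the transition state (early under 40%, late over 60%), which makes it central; the place on the way, in per cent of the stretch, is a second measure.

Along the path the bonds change in one stage.

We go back to H4, C8 and C4 on the other side of the summit. The point at 96% of the stretch of the path in which the bonds change has an electronic energy at B3LYP-D3(BJ)/def2-SVP in the gas phase of 8.7 kcal/mol above the minimum at the reactant end of the path, with 1.10 Å for H4-C8 (bond order 0.86), 2.00 Å for H4-C4 (0.04).

The point at 96% of that stretch is not the path's end: its energy stands 33.6 kcal/mol above the minimum at the product end of the path. For the step as a whole, the calculation gives a reaction energy that comes to -24.9 kcal/mol between the minima at the two ends of the path, in electronic energy at B3LYP-D3(BJ)/def2-SVP in the gas phase.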